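In `C[S-:2]` the sulfur S2 carries the formal negative charge and one methyl group. In `C[CH2:5][Br:1]` the carbon C5 is a methylene carbon bonded to the bromine Br1 and to one methyl group. On the way to `C[CH2:5][S:2]C` and `[Br-:1]` the S2-C5 bond forms and the C5-Br1 bond breaks, and the negative charge passes from sulfur to bromine.

From these structures the forecaster reasoned that a soft, polarizable thiolate should go well with a soft carbon-bromine electrophile. It reasoned that a dipolar aprotic medium would leave the anion reactive. The single methyl group on the primary carbon was expected to hamper the backside approach only slightly against a methyl halide, and bromide was thought to leave readily. For the reaction energy the forecaster argued that a carbon-sulfur bond would replace a weak carbon-bromine bond, and that the charge would end on a diffuse, well stabilised anion; it expected a clear release of energy but no enormous one.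

One saddle point can be quoted with several barriers, and a convention comes before any of them: barriers are counted from the separated molecules; the geometries were optimised in that medium too; unless something else is named they are given in electronic energy, in a conductor-like polarizable continuum model of acetonitrile, at ωB97M-V/def2-TZVP//B3LYP-D3(BJ)/ma-def2-SVP (with p functions on hydrogen). In that convention the calculation gives a 10.2 kcal/mol barrier in electronic energy above the separated molecules at ωB97M-V/def2-TZVP//B3LYP-D3(BJ)/ma-def2-SVP (with p functions on hydrogen) in a conductor-like polarizable continuum model of acetonitrile. The blind forecast of 13.0 kcal/mol for the barrier in electronic energy above the separated molecules at ωB97M-V/def2-TZVP//B3LYP-D3(BJ)/ma-def2-SVP (with p functions on hydrogen) in a conductor-like polarizable continuum model of acetonitrile was 2.8 kcal/mol too high. The two sides of the equation are separated by a -39.7 kcal/mol reaction energy in electronic energy between the separate, relaxed molecules of the two sides at ωB97M-V/def2-TZVP//B3LYP-D3(BJ)/ma-def2-SVP (with p functions on hydrogen) in a conductor-like polarizable continuum model of acetonitrile. On this quantity, the blind forecast of -18.0 kcal/mol for the reaction energy in electronic energy between the separate, relaxed molecules of the two sides at ωB97M-V/def2-TZVP//B3LYP-D3(BJ)/ma-def2-SVP (with p functions on hydrogen) in a conductor-like polarizable continuum model of acetonitrile was 21.7 kcal/mol too high.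

Now the kind of energy is varied while the zero stays. With vibrational corrections, going from electronic energy to electronic energy with zero-point energy at B3LYP-D3(BJ)/ma-def2-SVP (with p functions on hydrogen) in a conductor-like polarizable continuum model of acetonitrile moves the barrier, counted from the separated molecules, by 0.2 kcal/mol, which counts as about the same. Likewise, going from electronic energy to enthalpy at B3LYP-D3(BJ)/ma-def2-SVP (with p functions on hydrogen) in a conductor-like polarizable continuum model of acetonitrile moves the barrier, counted from the separated molecules, by 0.1 kcal/mol, which counts as about the same. The free energy of activation is the difference in free energy between the transition state and the chosen starting point, the quantity that enters the rate constant in transition state theory. In its harmonic form the computed value is an 18.8 kcal/mol barrier in free energy (harmonic, 1 atm) above the separated molecules at ωB97M-V/def2-TZVP//B3LYP-D3(BJ)/ma-def2-SVP (with p functions on hydrogen) in a conductor-like polarizable continuum model of acetonitrile. A different treatment of the low modes leads to a 19.5 kcal/mol barrier in free energy (low modes after Grimme, 1 atm) above the separated molecules at ωB97M-V/def2-TZVP//B3LYP-D3(BJ)/ma-def2-SVP (with p functions on hydrogen) in a conductor-like polarizable continuum model of acetonitrile. Changing the standard state as well leaves a 17.6 kcal/mol barrier in free energy (low modes after Grimme, 1 M) above the separated molecules at ωB97M-V/def2-TZVP//B3LYP-D3(BJ)/ma-def2-SVP (with p functions on hydrogen) in a conductor-like polarizable continuum model of acetonitrile.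

The remaining choice is the starting point of the count. The two partners form a complex ahead of the saddle point, and from there the optimised structures yield a 13.3 kcal/mol barrier in electronic energy above the complex of the two partners at ωB97M-V/def2-TZVP//B3LYP-D3(BJ)/ma-def2-SVP (with p functions on hydrogen) in a conductor-like polarizable continuum model of acetonitrile. The same zero is available in free energy, where the result is a 12.9 kcal/mol barrier in free energy (low modes after Grimme, 1 atm) above the complex of the two partners at ωB97M-V/def2-TZVP//B3LYP-D3(BJ)/ma-def2-SVP (with p functions on hydrogen) in a conductor-like polarizable continuum model of acetonitrile.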